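Take nothing on trust and read the drawing first: `CC(C)[C@]1(C)C[C@H:9]2[CH:1]=[CH:4][C@@H:6]1[C:8](=O)[O:7]2>>O=[C:8]=[O:7].CC(C)[C@]1(C)C[CH:9]=[CH:1][CH:4]=[CH:6]1`. C6 carries the carbonyl carbon C8 and stands next to the quaternary carbon with its methyl and isopropyl groups. C9 carries the ring oxygen O7 and stands next to a methylene group. C8 and O7 are joined to each other, and they bridge C6 and C9 across the six-membered carbocycle. C1 and C4, joined by the double bond, link C9 to C6 along the ring.

As drawn, from left to right, this step is a retro-Diels-Alder loss of carbon dioxide from the bicyclic adduct of a 2-pyrone and an alkene.

Two bonds must break, C6-C8 and C9-O7. Read against the drawn diene and carbon dioxide, C1-C9, C6-C4 and C8-O7 each rise to a double bond, and C4-C1 drops to a single bond.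

What should one look for from the structures alone? The forecaster expected one concerted stage, with C6-C8 and C9-O7 lengthening at once and no intermediate. It reasoned that the two bonds would still differ in their timing. The carbon-oxygen bond at C9 should run ahead, since the forecaster thought it the weaker link. C6-C8 should give way late, as the departing carbon dioxide becomes linear. The forecaster reasoned that the release of that linear fragment and a conjugated diene would put the transition state roughly midway. It also reasoned that the weak carbon-oxygen bond and the stable leaving fragment would hold the barrier down.

These are claims, and the calculation has to be asked about each of them. The level is B3LYP-D3(BJ)/def2-SVP in the gas phase and the energies are given in electronic energy, unless something else is named; a barrier is counted from the minimum at the reactant end of the path. Bond orders are Wiberg bond orders in the IAO basis.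

What do C6-C8 and C9-O7 look like partway up the climb? At 23% of the stretch of the path in which the bonds change the electronic energy at B3LYP-D3(BJ)/def2-SVP in the gas phase is 21.3 kcal/mol above the minimum at the reactant end of the path, with C6-C8 at 1.57 Å (bond order 0.88), C9-O7 at 1.91 Å (0.62).

Where does the transition state lie? The transition state comes at 51% of the stretch of the path in which the bonds change.

And how do C6-C8 and C9-O7 stand at that saddle point? At 51% of the stretch of the path in which the bonds change the electronic energy at B3LYP-D3(BJ)/def2-SVP in the gas phase is 31.2 kcal/mol above the minimum at the reactant end of the path, with C6-C8 at 1.76 Å (bond order 0.61), C9-O7 at 2.23 Å (0.25). The blind forecast that the transition state would be central holds: the two breaking bonds have made 54% of their change in bond order at the transition state, on average: by that measure (under 40% early, over 60% late) it is central; where it lies on the way, in per cent of the stretch, is another measure.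

In which order do C9-O7 and C6-C8 go? C9-O7 reaches half of its change at 37% of the stretch of the path in which the bonds change, and C6-C8 reaches half of its change at 60% of that stretch. The blind forecast that C9-O7 would change before C6-C8 along the path holds: along the path C6-C8 lags behind C9-O7.

How high is the barrier that these two bonds have to cross? A second treatment of the energy gives a 37.9 kcal/mol barrier in electronic energy above the minimum at the reactant end of the path at ωB97M-V/def2-TZVP//B3LYP-D3(BJ)/def2-SVP in the gas phase. The path's own figure is a 31.2 kcal/mol barrier in electronic energy above the minimum at the reactant end of the path at B3LYP-D3(BJ)/def2-SVP in the gas phase. The blind forecast of 31.0 kcal/mol for the barrier in electronic energy above the minimum at the reactant end of the path at B3LYP-D3(BJ)/def2-SVP in the gas phase lies 0.2 kcal/mol under the calculated value and counts as a hit.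

At 51% of the stretch of the path in which the bonds change the path is not yet at its end: the energy there lies 37.8 kcal/mol above the minimum at the product end of the path. The calculation finds a reaction energy in electronic energy between the minima at the two ends of the path at B3LYP-D3(BJ)/def2-SVP in the gas phase that comes to -6.6 kcal/mol.

How many stages does the path have? The blind forecast that the path would run in one stage holds: the path has a single stage.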